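Student: Which bonds have to be made and which have to be broken when the nitrogen chain and the alkene of this step combine?

Tutor: Take the step as drawn, `CC(=O)[N-:6]/[N+:9](C)=[N:4]/C.CO/[CH:3]=[CH:8]/C>>CO[C@@H:3]1[N:4](C)[N:9](C)[N:6](C(C)=O)[C@H:8]1C`. As drawn, from left to right, this step is a 1,3-dipolar cycloaddition of an azimine to an alkene. Two bonds have to be made: N4-C3 forms and N6-C8 forms. Each of them joins one end of the nitrogen chain to one carbon of the alkene. No bond breaks outright. N4-N9 drops to a single bond, and C3-C8 drops to a single bond.

Two molecules stand on the left. The first is an open chain of three nitrogen atoms, N6, N9 and N4. N6 carries the formal negative charge and an acetyl group, N9 carries the formal positive charge and a methyl group, and N4 carries a methyl group. The second is an alkene whose two carbons each bear one hydrogen: C3 also bears a methoxy group and C8 a methyl group, and these two groups are drawn trans across the double bond.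

One molecule stands on the right, a saturated five-membered ring of C3, N4, N9, N6 and C8. It has no formal charges. C3 and C8 are trigonal on the left and tetrahedral on the right, and each is a stereocentre with its configuration drawn.

Throughout this class two molecules become one; the two reaction energies told here are taken between the separate, relaxed molecules of the two sides, as the product side's energy less the reactant side's; the geometries, the harmonic frequencies and the energies all come from one level, B3LYP-D3(BJ)/def2-SVP in the gas phase. This step's reaction energy is -44.8 kcal/mol in electronic energy and -40.5 kcal/mol with zero-point energy: a correction of +4.3 kcal/mol. The correction is a change in zero-point energy, the energy that every vibration keeps even at absolute zero: one molecule made from two has more vibrations than the two had together. For the 22,029 computed steps of whatever class in which two molecules become one, the largest with 28 non-hydrogen atoms, the corrections centre on a median of +4.5 kcal/mol, with four in five between +3.4 kcal/mol and +5.6 kcal/mol; for a step whose class is not counted, that gives: electronic reaction energy plus 4.5 kcal/mol, margin 1.1 kcal/mol. That margin comes from the classes counted, most of them cycloadditions, and holds less often outside them. +4.6 kcal/mol is the median correction of 232 counted steps of this one class; four in five of them lie from +4.2 kcal/mol to +5.1 kcal/mol; the step told here stands inside that range. The reaction energy with zero-point energy of a further step of this class is estimated by its electronic reaction energy plus 4.6 kcal/mol, the margin being 0.5 kcal/mol, that range's farthest reach from its median; both margins are on the correction between the two kinds of energy, neither on the level's own error. On this step the coarser rule gives -40.3 kcal/mol against -40.5 kcal/mol computed: 0.2 kcal/mol apart, inside the coarser rule's margin of 1.1 kcal/mol. Worked with the class's median, -44.8 kcal/mol plus 4.6 kcal/mol comes to -40.2 kcal/mol, 0.3 kcal/mol from the computed -40.5 kcal/mol, inside the class's margin of 0.5 kcal/mol; on this step the rule by the count of molecules is the closer of the two.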